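The bonds that have to be made and broken are read from the labelled reaction `C[C:8](C)([OH:5])[C:1](=O)[NH:6]N>>C[C:8](C)([C:1](=O)[OH:5])[NH:6]N`. A carbon-nitrogen bond forms, a carbon-oxygen bond forms, a carbon-nitrogen bond breaks and a carbon-oxygen bond breaks: this pattern the step shares with the other members of its class, steps that start from one molecule, all from two public data sets, all recomputed at one level. Membership goes by the changing bonds and by which of them share an atom, not by what else the molecule bears; the largest member has 9 non-hydrogen atoms. The reactant is the hydrazide of an acid whose alpha carbon is a tertiary alcohol carbon. C8 is a saturated carbon bearing two methyl groups, the hydroxyl oxygen O5 and the carbonyl carbon C1. C1 carries a doubly bonded oxygen and the amide nitrogen N6, and N6 bears one hydrogen and a terminal amino nitrogen. The reacting atoms stand in an open chain, with O5 on C8, C8 on C1 and N6 on C1, and O5 and N6 occupy its two ends. Two bonds break: C8-O5, which ties the hydroxyl oxygen to the tertiary carbon, and N6-C1, the amide bond. Two bonds form: C8-N6 joins the nitrogen to the tertiary carbon, and C1-O5 joins the oxygen to the carbonyl carbon. At the saddle point C8, N6, C1 and O5 form a ring of four atoms. The product is an isomer of the reactant and a carboxylic acid: C1 now bears O5 as its hydroxyl group beside the carbonyl oxygen, and C8 bears N6 of a hydrazine unit beside its two methyl groups. One level throughout, B3LYP-D3(BJ)/def2-SVP, gas phase, geometries and harmonic frequencies included; in this class one molecule passes through the saddle point; each barrier is taken from the minimum at the reactant end of the path. Vibrations keep half a quantum each even at absolute zero: the zero-point energy; its change on the way to the saddle point goes into the barrier. In electronic energy the barrier is 77.9 kcal/mol, with zero-point energy 74.8 kcal/mol: this step's correction comes to -3.1 kcal/mol. In the 104 steps counted for this class the median correction is -4.0 kcal/mol, four in five from -4.6 kcal/mol to -2.8 kcal/mol; this step's correction lies inside that range. A margin of 1.2 kcal/mol around the electronic barrier less 4.0 kcal/mol took in at least four in five of these steps: keep it for a further step. Here: 77.9 kcal/mol less 4.0 kcal/mol leaves 73.9 kcal/mol, against 74.8 kcal/mol computed: 0.9 kcal/mol apart, inside the margin.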